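`[CH:6]#[N+:8][O-:3].CC[C:4]#[C:1]C`

Notes to self, starting at the reactant end of the path: two molecules, C6 unconnected to C1, O3 unconnected to C4. The step as drawn is `[CH:6]#[N+:8][O-:3].CC[C:4]#[C:1]C>>CC[c:4]1[o:3][n:8][cH:6][c:1]1C`. As drawn, from left to right, this step is a 1,3-dipolar cycloaddition of a nitrile oxide to an alkyne.

Take the left side one molecule at a time. The nitrile oxide is `[CH:6]#[N+:8][O-:3]`: a chain of three heavy atoms, C6, N8, O3. C6 carries the one hydrogen and a triple bond to N8. N8 has the formal positive charge and O3 the formal negative one. The alkyne is `CC[C:4]#[C:1]C`: C4 and C1 share the triple bond, with an ethyl group on C4 and a methyl group on C1.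

Now the right side, `CC[c:4]1[o:3][n:8][cH:6][c:1]1C`. Walking round the ring gives C4, O3, N8, C6, C1 and back to C4. The three atoms of the chain plus the two atoms of the triple bond make up all five ring atoms. The ethyl group stays on C4, the methyl group stays on C1, and the hydrogen stays on C6, all outside the ring or pointing off it as substituents. The formal charges of N8 and O3 are gone on this side.

Two bonds form: C6-C1 and O3-C4. The drawing pairs O3 with the carbon bearing the ethyl group, and C6 with the carbon bearing the methyl group. C6-N8 and C1-C4 are triple bonds on the left and ring bonds on the right. N8-O3 is there on both sides.

Bookkeeping for the numbers: unless something else is named, an energy here is an electronic energy at B3LYP-D3(BJ)/def2-SVP in the gas phase and a barrier is counted from the complex of the two partners. The bond orders are of Wiberg's kind, in the IAO basis.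

Where does the transition state lie? The transition state lies at 21% of the stretch of the path in which the bonds change. For C6-C1 and O3-C4, the point at 21% of the stretch of the path in which the bonds change has an electronic energy at B3LYP-D3(BJ)/def2-SVP in the gas phase of 17.2 kcal/mol above the complex of the two partners, with 2.20 Å for C6-C1 (bond order 0.27), 2.44 Å for O3-C4 (0.18).

How high is the barrier? The calculation gives a barrier of 17.2 kcal/mol in electronic energy above the complex of the two partners at B3LYP-D3(BJ)/def2-SVP in the gas phase. Beside it stands a barrier of 20.0 kcal/mol in electronic energy above the complex of the two partners at ωB97M-V/def2-TZVP//B3LYP-D3(BJ)/def2-SVP in the gas phase.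

Is the transition state early or late? At the transition state the two forming bonds stand, on average, at 19% of their change in bond order; under 40% counts as early and over 60% as late, so it is early; the per cent of the stretch measures something else, the place on the way. The path has a single stage.

Then on to C6, C1, O3 and C4: the point at 51% of the stretch of the path in which the bonds change has an electronic energy at B3LYP-D3(BJ)/def2-SVP in the gas phase of 3.0 kcal/mol below the complex of the two partners, with 1.72 Å for C6-C1 (bond order 0.82), 2.19 Å for O3-C4 (0.51). The point at 51% of that stretch is not the path's end: its energy stands 73.7 kcal/mol above the minimum at the product end of the path. The computed step as a whole has a reaction energy that comes to -76.7 kcal/mol in electronic energy between the minima at the two ends of the path at B3LYP-D3(BJ)/def2-SVP in the gas phase.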